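I start with what is drawn. The reactant is `C/[CH:7]=[CH:3]/[CH2:6][O:2]/[CH:1]=[CH:8]\c1ccoc1`. O2 is an ether oxygen. On one side it holds the methylene carbon C6, on the other the vinyl carbon C1. C1 is doubly bonded to C8, and C8 bears the furan ring, attached through a ring carbon that is not next to the ring oxygen. C6 is joined to C3, C3 is doubly bonded to C7, and C7 bears a methyl group. The chain runs C8, C1, O2, C6, C3, C7. That is six atoms, with a double bond at each end of the chain.

Now the product, `C[C@@H:7]([CH:3]=[CH2:6])[C@H:8](c1ccoc1)[CH:1]=[O:2]`. C8-C7 forms. O2-C6 breaks. C1-O2 rises to a double bond, and I read an aldehyde there. C6-C3 rises to a double bond, which leaves a terminal vinyl group. C8-C1 drops to a single bond. C3-C7 drops to a single bond. C7 and C8 both become stereocentres, one with the methyl group, the other with the furan ring.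

The reacting atoms form a ring of six atoms at the transition state, and its shape is a chair.

What is open? Where on the path does the transition state lie? How high is it? Do the bond to oxygen and the new carbon-carbon bond change as a pair, or one and then the other?

I need conventions. On the bond measures, charges are IAO charges and bond orders are Wiberg bond orders in the IAO basis. On energies, unless something else is named, an energy here is an electronic energy at B3LYP-D3(BJ)/def2-SVP in the gas phase, and a barrier is counted from the minimum at the reactant end of the path.

I walk along the path from the reactant end. I stop at the top and look at the distances and bond orders in the reacting ring. There, at 39% of the stretch of the path in which the bonds change the electronic energy at B3LYP-D3(BJ)/def2-SVP in the gas phase is 23.7 kcal/mol above the minimum at the reactant end of the path, with C8-C7 at 2.53 Å (bond order 0.23), O2-C6 at 2.06 Å (0.33).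

That stop answers the question of place. For the height, the calculation gives a barrier of 23.7 kcal/mol in electronic energy above the minimum at the reactant end of the path at B3LYP-D3(BJ)/def2-SVP in the gas phase. Single points on the same geometries yield a barrier of 30.4 kcal/mol in electronic energy above the minimum at the reactant end of the path at ωB97M-V/def2-TZVP//B3LYP-D3(BJ)/def2-SVP in the gas phase.

Next I go on toward the product end. What I want to see there is how close C7 and C8 stand, and what remains between O2 and C6. I also want the energy relative to my starting minimum. In the calculation, at 98% of the stretch of the path in which the bonds change the electronic energy at B3LYP-D3(BJ)/def2-SVP in the gas phase is 0.3 kcal/mol below the minimum at the reactant end of the path, with C8-C7 at 1.70 Å (bond order 0.85), O2-C6 at 2.60 Å (0.02).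

One question is left, the sequence of the two bonds. I settle it with the whole path in view: along the path O2-C6 changes before C8-C7.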